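`FC(F)(F)[c:6]1[n:7][n:2][n:3](-c2ccccc2Cl)[n:1]1`

A: A trifluoromethyl group sits on C6, and an ortho-chlorophenyl group sits on N3.

B: And the step as drawn?

A: Here it is: `FC(F)(F)[c:6]1[n:7][n:2][n:3](-c2ccccc2Cl)[n:1]1>>FC(F)(F)[C:6]#[N+:1][N-:3]c1ccccc1Cl.[N:7]#[N:2]`.

B: What kind of step does that make it?

A: As drawn, from left to right, this step is a loss of dinitrogen from a 2,5-disubstituted tetrazole to a nitrile imine.

B: Walk me round the ring.

A: The drawn ring has five atoms. N7 and N2 stand side by side between C6 and N3, and N1 closes the ring between N3 and C6. The bonds C6-N7 and N3-N2 break, and the pair N7 and N2 leaves as dinitrogen. What remains is C6, N1 and N3, with both substituents still in place. In that product C6-N1 is drawn as a triple bond, N1 bears a formal positive charge and N3 a formal negative charge.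

B: What would one expect from these structures alone?

A: The forecaster reasoned that this loss of dinitrogen should need considerable heating. It concluded that the barrier should be correspondingly high.

B: And the energy of the products?

A: The forecaster judged that the lost stabilization of the ring should outweigh the gain from forming dinitrogen, so it expected an uphill reaction energy.

B: Then let us climb. What are the terms?

A: For the numbers, the level is ωB97M-V/def2-TZVP//B3LYP-D3(BJ)/def2-SVP in the gas phase and the energies are given in electronic energy, unless something else is named; a barrier is counted from the minimum at the reactant end of the path. The calculation gives a barrier of 46.8 kcal/mol in electronic energy above the minimum at the reactant end of the path at ωB97M-V/def2-TZVP//B3LYP-D3(BJ)/def2-SVP in the gas phase. On the barrier, the blind forecast of 39.0 kcal/mol for the barrier in electronic energy above the minimum at the reactant end of the path at ωB97M-V/def2-TZVP//B3LYP-D3(BJ)/def2-SVP in the gas phase was 7.8 kcal/mol too low.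

B: That is the bare electronic energy. What comes with zero-point energy?

A: Next stands a barrier of 43.3 kcal/mol in electronic energy with zero-point energy above the minimum at the reactant end of the path at ωB97M-V/def2-TZVP//B3LYP-D3(BJ)/def2-SVP in the gas phase.

B: What exactly is the enthalpy of activation?

A: It is the heat taken up at constant pressure on the way to the saddle point. Here the saddle point has a barrier of 44.0 kcal/mol in enthalpy above the minimum at the reactant end of the path at ωB97M-V/def2-TZVP//B3LYP-D3(BJ)/def2-SVP in the gas phase.

B: And free energy?

A: The harmonic treatment yields a barrier of 42.7 kcal/mol in free energy (harmonic, 1 atm) above the minimum at the reactant end of the path at ωB97M-V/def2-TZVP//B3LYP-D3(BJ)/def2-SVP in the gas phase. With the molar standard state, the entry is a barrier of 42.7 kcal/mol in free energy (harmonic, 1 M) above the minimum at the reactant end of the path at ωB97M-V/def2-TZVP//B3LYP-D3(BJ)/def2-SVP in the gas phase.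

B: What about the low modes?

A: Grimme's treatment yields a barrier of 42.8 kcal/mol in free energy (low modes after Grimme, 1 atm) above the minimum at the reactant end of the path at ωB97M-V/def2-TZVP//B3LYP-D3(BJ)/def2-SVP in the gas phase. Its molar counterpart is a barrier of 42.8 kcal/mol in free energy (low modes after Grimme, 1 M) above the minimum at the reactant end of the path at ωB97M-V/def2-TZVP//B3LYP-D3(BJ)/def2-SVP in the gas phase.

B: Now hold the structures and change the functional.

A: Keeping the structures of the saddle point and of the minima on both sides as B3LYP-D3(BJ)/def2-SVP gave them, the barrier in electronic energy above the minimum at the reactant end of the path in the gas phase is 36.8 kcal/mol at B3LYP-D3(BJ)/def2-SVP, 45.2 kcal/mol at M06-2X/def2-TZVP, 48.7 kcal/mol at ωB97X-D/def2-SVP, 46.3 kcal/mol at ωB97X-D/def2-TZVP and 46.8 kcal/mol at ωB97M-V/def2-TZVP.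

B: How do those stand against the level of the geometry?

A: First, set against B3LYP-D3(BJ)/def2-SVP, M06-2X/def2-TZVP//B3LYP-D3(BJ)/def2-SVP raises the barrier, counted from the minimum at the reactant end of the path, by 8.4 kcal/mol, both in electronic energy in the gas phase. Next, set against B3LYP-D3(BJ)/def2-SVP, ωB97X-D/def2-SVP//B3LYP-D3(BJ)/def2-SVP raises the barrier, counted from the minimum at the reactant end of the path, by 11.9 kcal/mol, both in electronic energy in the gas phase. Then, set against B3LYP-D3(BJ)/def2-SVP, ωB97X-D/def2-TZVP//B3LYP-D3(BJ)/def2-SVP raises the barrier, counted from the minimum at the reactant end of the path, by 9.5 kcal/mol, both in electronic energy in the gas phase.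

B: And with a continuum around the molecule?

A: Take the two models of the first solvent. Going from the gas phase to a conductor-like polarizable continuum model of toluene at B3LYP-D3(BJ)/def2-SVP, in electronic energy, raises the barrier, counted from the minimum at the reactant end of the path, by 2.0 kcal/mol. Also, going from the gas phase to the SMD (solvation model based on density) continuum model of toluene at B3LYP-D3(BJ)/def2-SVP, in electronic energy, raises the barrier, counted from the minimum at the reactant end of the path, by 2.4 kcal/mol. The second solvent comes next. Going from the gas phase to a conductor-like polarizable continuum model of acetonitrile at B3LYP-D3(BJ)/def2-SVP, in electronic energy, raises the barrier, counted from the minimum at the reactant end of the path, by 3.5 kcal/mol. Also, going from the gas phase to the SMD (solvation model based on density) continuum model of acetonitrile at B3LYP-D3(BJ)/def2-SVP, in electronic energy, raises the barrier, counted from the minimum at the reactant end of the path, by 4.5 kcal/mol.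

B: Where does the step lead?

A: The step shows a reaction energy in electronic energy between the minima at the two ends of the path at B3LYP-D3(BJ)/def2-SVP in the gas phase that comes to 16.7 kcal/mol. It also shows a reaction energy in electronic energy between the minima at the two ends of the path at ωB97M-V/def2-TZVP//B3LYP-D3(BJ)/def2-SVP in the gas phase that comes to 20.5 kcal/mol. The blind forecast of 12.0 kcal/mol for the reaction energy in electronic energy between the minima at the two ends of the path at ωB97M-V/def2-TZVP//B3LYP-D3(BJ)/def2-SVP in the gas phase was 8.5 kcal/mol too low.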